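Notes to self on the hydrogen shift in `CC(C)C1C=CC=C1`, going to `CC(C)C1=CC=CC1`. Labelled version for reference: `CC(C)[C@@H:2]1[CH:5]=[CH:3][CH:1]=[CH:7]1>>CC(C)[C:2]1=[CH:5][CH:3]=[CH:1][CH2:7]1`.

What the drawings show. The ring has five carbons. C2 is the only saturated one in the reactant, and it carries both the isopropyl group and H2. Its two ring neighbours are C5 and C7, each an alkene carbon. The two double bonds are C5-C3 and C1-C7, joined through the single bond C3-C1. In the product the isopropyl group sits on an alkene carbon, C2, and the saturated ring carbon is now C7, which carries the former H2.

The bookkeeping of bonds is short. H2-C2 breaks. H2-C7 forms. C2-C5 rises to a double bond, and so does C3-C1. C5-C3 drops to a single bond, and C1-C7 does likewise. The hydrogen moves to the next ring atom, and the two double bonds each move on by one position.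

Now the guessing stage, from the structures alone. The forecaster reasoned that the ring keeps H2 close to its destination. It pictured the hydrogen bridging the two carbons roughly evenly at the saddle, so it expected a central transition state. The forecaster argued that breaking and forming should be a single coupled motion, so that the two bonds to H2 would change together. It concluded that the path should run in one stage through one saddle. For the height, the forecaster thought that the closeness of H2 to C7 should make the shift easier than in an open chain, and that the alkyl group on C2 would help a little.

Two conventions to fix, then the walk. On energies: what follows is electronic energy at B3LYP-D3(BJ)/def2-SVP in the gas phase wherever nothing else is named, with each barrier counted from the minimum at the reactant end of the path. On bonding: by bond order is meant the Wiberg bond order in the IAO basis.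

Start at the reactant end and look at where H2 stands between its two carbons: 3% into the stretch of the path in which the bonds change, the electronic energy at B3LYP-D3(BJ)/def2-SVP in the gas phase stands at 8.4 kcal/mol above the minimum at the reactant end of the path; H2-C7 is 1.86 Å long (bond order 0.04), H2-C2 is 1.13 Å long (0.83).

Next thing to look for is the top of the path. In the calculation the climb comes out as a barrier in electronic energy above the minimum at the reactant end of the path at B3LYP-D3(BJ)/def2-SVP in the gas phase that comes to 24.5 kcal/mol. A single point on the same geometry yields a barrier in electronic energy above the minimum at the reactant end of the path at ωB97M-V/def2-TZVP//B3LYP-D3(BJ)/def2-SVP in the gas phase that comes to 24.6 kcal/mol. For the height, the blind forecast of 26.0 kcal/mol for the barrier in electronic energy above the minimum at the reactant end of the path at B3LYP-D3(BJ)/def2-SVP in the gas phase came out 1.5 kcal/mol too high, which counts as a hit.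

Where on the path does that top sit? The transition state comes at 50% of the stretch of the path in which the bonds change. At that place H2-C2 and H2-C7 are about equally far along at the transition state. As to position, the blind forecast that the transition state would be central holds: judged by how far the bond changes have come, the transition state is central.

How do the two bonds to H2 share the stretch? H2-C2 reaches half of its change at 49% of the stretch of the path in which the bonds change, and H2-C7 reaches half of its change at 52% of that stretch. The sequence: the blind forecast that the two bonds would change together along the path is left without a verdict here. The forecast that the path would run in one stage holds: along the path the bonds change in one stage.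

Last stop is the product end, same two distances to check, with H2 now counted against C7: 97% into the stretch of the path in which the bonds change, the electronic energy at B3LYP-D3(BJ)/def2-SVP in the gas phase stands at 6.1 kcal/mol above the minimum at the reactant end of the path; H2-C7 is 1.13 Å long (bond order 0.85), H2-C2 is 1.85 Å long (0.04).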